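`COC(=O)C[C:6](=[CH2:5])[CH2:4][B-:1](F)(F)[N+:8](C)=[CH2:2]`

The ring in which the bonds change has six atoms: B1, N8, C2, C5, C6 and C4. The step as drawn is `COC(=O)C[C:6](=[CH2:5])[CH2:4][B-:1](F)(F)[N+:8](C)=[CH2:2]>>COC(=O)C[C:6]([CH2:5][CH2:2][N:8](C)[B:1](F)F)=[CH2:4]`. As drawn, from left to right, this step is a transfer of the allyl group from boron to the imine carbon within the adduct of an allylborane with an imine, over a ring of six, giving an aminoborane. In the reactant, B1 carries two fluorines, C4 and N8, and it is formally negative. N8 is formally positive, bears a methyl group and has a double bond to C2. C5 is the methylene end of the double bond to C6, and C6 also carries the side chain with the ester group. Reading across to the product, C5-C2 is a new bond and C4-B1 is lost. N8-C2 drops to a single bond, C5-C6 drops to a single bond, and C6-C4 rises to a double bond. The calculation finds a chair for this ring at the transition state.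

How high is the pass between the two ends? Does its height stay put when the kind of energy changes? And from where is it counted? Here the level is ωB97M-V/def2-TZVP//B3LYP-D3(BJ)/def2-SVP in the gas phase, energies are told in electronic energy and a barrier is measured from the reactant at its lowest located minimum, save where something else is named. On that footing the step has a barrier that comes to 10.0 kcal/mol above the reactant at its lowest located minimum, in electronic energy at ωB97M-V/def2-TZVP//B3LYP-D3(BJ)/def2-SVP in the gas phase.

Zero-point energy comes next, and the step has a barrier that comes to 10.2 kcal/mol above the reactant at its lowest located minimum, in electronic energy with zero-point energy at ωB97M-V/def2-TZVP//B3LYP-D3(BJ)/def2-SVP in the gas phase. Enthalpy is the next kind, with a barrier that comes to 9.5 kcal/mol above the reactant at its lowest located minimum, in enthalpy at ωB97M-V/def2-TZVP//B3LYP-D3(BJ)/def2-SVP in the gas phase. The free energy of activation is the free energy of the transition state minus that of the starting point, the quantity that enters a rate. The harmonic treatment gives a barrier that comes to 11.0 kcal/mol above the reactant at its lowest located minimum, in free energy (harmonic, 1 atm) at ωB97M-V/def2-TZVP//B3LYP-D3(BJ)/def2-SVP in the gas phase. With the other standard state the step has a barrier that comes to 11.0 kcal/mol above the reactant at its lowest located minimum, in free energy (harmonic, 1 M) at ωB97M-V/def2-TZVP//B3LYP-D3(BJ)/def2-SVP in the gas phase. Treating the low modes after Grimme, the step has a barrier that comes to 10.9 kcal/mol above the reactant at its lowest located minimum, in free energy (low modes after Grimme, 1 atm) at ωB97M-V/def2-TZVP//B3LYP-D3(BJ)/def2-SVP in the gas phase. The same treatment at the other standard state gives a barrier that comes to 10.9 kcal/mol above the reactant at its lowest located minimum, in free energy (low modes after Grimme, 1 M) at ωB97M-V/def2-TZVP//B3LYP-D3(BJ)/def2-SVP in the gas phase. Going from electronic energy to free energy (low modes after Grimme, 1 M) at B3LYP-D3(BJ)/def2-SVP in the gas phase moves the barrier, counted from the reactant at its lowest located minimum, by 0.9 kcal/mol: the two values count as about the same.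

Now the starting point. Boron and nitrogen are already joined in the drawn reactant, so one molecule starts the step. The path has a zero of its own, and from there the step has a barrier that comes to 10.0 kcal/mol above the minimum at the reactant end of the path, in electronic energy at ωB97M-V/def2-TZVP//B3LYP-D3(BJ)/def2-SVP in the gas phase.

Where does the step lead? The calculation reaches a reaction energy that comes to -20.6 kcal/mol between the minima at the two ends of the path, in electronic energy at B3LYP-D3(BJ)/def2-SVP in the gas phase. The step also has a reaction energy that comes to -21.8 kcal/mol between the minima at the two ends of the path, in electronic energy at ωB97M-V/def2-TZVP//B3LYP-D3(BJ)/def2-SVP in the gas phase.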